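`FC(F)(F)[C:9]1=[CH:8][CH:2]=[CH:7][C@H:6]1[SiH3:4]`

In the reactant, a silyl group and one hydrogen sit on C6, the one saturated carbon of the five-membered ring, and the trifluoromethyl group sits on the neighbouring ring carbon C9: `FC(F)(F)[C:9]1=[CH:8][CH:2]=[CH:7][C@H:6]1[SiH3:4]>>FC(F)(F)[C:9]1=[CH:6][C@H:7]([SiH3:4])[CH:2]=[CH:8]1`. The step drawn here, read from left to right, is a [1,5]-sigmatropic shift of a silyl group around a cyclopentadiene ring. The silicon atom Si4 carries three hydrogens and is bonded to C6 alone. The ring of the reactant holds two double bonds, C8-C9 and C7-C2, and these are linked through the single bond C2-C8. C6 joins the two ends of this diene and is bonded to both C9 and C7. These two neighbours of C6 differ as drawn: C9 bears the trifluoromethyl group and no hydrogen, whereas C7 bears one hydrogen. C2 and C8 each bear one hydrogen as well. The silyl group ends up on C7, and C9 stays free of silicon. Si4-C6 breaks and Si4-C7 forms, one bond of each kind between silicon and carbon. The ring bonds change in the same step. C8-C9 drops to a single bond and C6-C9 rises to a double bond. C7-C2 drops to a single bond and C2-C8 rises to a double bond. In the product, C7 is the saturated ring carbon and bears the silyl group and its hydrogen, C6 is an alkene carbon with its hydrogen, and the trifluoromethyl group stands on C9 at one end of the new double bond C6-C9. Barriers from the reactant at its lowest located minimum, in electronic energy, in the gas phase, on geometries optimised at B3LYP-D3(BJ)/def2-SVP. From B3LYP/def2-SVP to B3LYP-D3(BJ)/def2-SVP this step's barrier goes from 14.5 kcal/mol to 14.4 kcal/mol: by -0.1 kcal/mol. For that change the class's median is -0.4 kcal/mol over 212 steps computed alike; eight of ten lie between -1.1 kcal/mol and +0.4 kcal/mol; this step lies inside that span. Between B3LYP/def2-SVP and B3LYP-D3(BJ)/def2-SVP the class's median move is small, -0.4 kcal/mol: on a next step of this class computed alike it is the allowance that counts: 0.8 kcal/mol around the barrier at B3LYP/def2-SVP with the median added, as in eight of ten or more of these steps. Tried on this step: 14.1 kcal/mol expected, 14.4 kcal/mol found at B3LYP-D3(BJ)/def2-SVP: off by 0.3 kcal/mol, inside the allowance.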